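`C[C:7]1=[C:6](c2cc(F)cc(F)c2)[CH2:9][CH:8]=[CH:4][CH2:3]1`

I start with the drawing: a six-membered ring, a methyl group on C7, a difluorophenyl group on C6. C7 is bonded to C3 and C6 to C9, so each substituted carbon stands next to a saturated ring carbon. The whole step is `C[C:7]1=[C:6](c2cc(F)cc(F)c2)[CH2:9][CH:8]=[CH:4][CH2:3]1>>C[c:7]1[c:6](-c2cc(F)cc(F)c2)[cH:9][cH:8][cH:4][cH:3]1.[H][H]`. The step drawn here, read from left to right, is a loss of dihydrogen from a cyclohexa-1,4-diene to an arene. I commit to the drawn changes: C3-H3 breaks, H9-C9 breaks, and H9-H3 forms.

The forecaster reasoned that the barrier would be high because two carbon-hydrogen bonds must be largely broken before the payback arrives; it mistook them for strong ones, though they are doubly allylic and weaker than ordinary carbon-hydrogen bonds. The forecaster judged the methyl and aryl groups too remote to change the barrier by much. It expected a barrier close to that of the parent diene. The forecaster reasoned that forming the arene should pay strongly, but that trading two carbon-hydrogen bonds for one hydrogen-hydrogen bond should take much of that back. The forecaster concluded that the reaction would run modestly downhill, and that the biaryl conjugation would help a little.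

Now I need an energy. The level is ωB97M-V/def2-TZVP//B3LYP-D3(BJ)/def2-SVP in the gas phase and the energies are given in electronic energy, unless something else is named; a barrier is counted from the reactant at its lowest located minimum. The calculation finds a barrier of 49.2 kcal/mol in electronic energy above the reactant at its lowest located minimum at ωB97M-V/def2-TZVP//B3LYP-D3(BJ)/def2-SVP in the gas phase. The blind forecast of 43.0 kcal/mol for the barrier in electronic energy above the reactant at its lowest located minimum at ωB97M-V/def2-TZVP//B3LYP-D3(BJ)/def2-SVP in the gas phase was 6.2 kcal/mol too low.

I walk on through the kinds of energy. With zero-point energy I have a barrier of 44.8 kcal/mol in electronic energy with zero-point energy above the reactant at its lowest located minimum at ωB97M-V/def2-TZVP//B3LYP-D3(BJ)/def2-SVP in the gas phase. The enthalpy of activation is the difference in enthalpy between the saddle point and the reactant, with zero-point and thermal terms counted in. Its value here is a barrier of 44.3 kcal/mol in enthalpy above the reactant at its lowest located minimum at ωB97M-V/def2-TZVP//B3LYP-D3(BJ)/def2-SVP in the gas phase. For harmonic free energy I note a barrier of 45.8 kcal/mol in free energy (harmonic, 1 atm) above the reactant at its lowest located minimum at ωB97M-V/def2-TZVP//B3LYP-D3(BJ)/def2-SVP in the gas phase. With the low modes treated after Grimme I get a barrier of 45.5 kcal/mol in free energy (low modes after Grimme, 1 atm) above the reactant at its lowest located minimum at ωB97M-V/def2-TZVP//B3LYP-D3(BJ)/def2-SVP in the gas phase.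

Now I keep the geometries and swap the method. The barrier in electronic energy above the reactant at its lowest located minimum in the gas phase, always with the saddle point and the minima on both sides as optimised at B3LYP-D3(BJ)/def2-SVP, comes to 45.2 kcal/mol at B3LYP-D3(BJ)/def2-SVP, 45.7 kcal/mol at B3LYP-D3(BJ)/def2-TZVP, 51.0 kcal/mol at ωB97X-D/6-311+G(d,p), 50.5 kcal/mol at ωB97X-D/def2-SVP and 49.2 kcal/mol at ωB97M-V/def2-TZVP. I check one move away from the geometry's own level. Going from B3LYP-D3(BJ)/def2-SVP to ωB97X-D/6-311+G(d,p)//B3LYP-D3(BJ)/def2-SVP, in electronic energy in the gas phase, raises the barrier, counted from the reactant at its lowest located minimum, by 5.8 kcal/mol.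

Two more moves remain. Going from the gas phase to the SMD (solvation model based on density) continuum model of acetonitrile at B3LYP-D3(BJ)/def2-SVP, in electronic energy, moves the barrier, counted from the reactant at its lowest located minimum, by 0.1 kcal/mol, which counts as about the same. Going from the gas phase to the SMD (solvation model based on density) continuum model of toluene at B3LYP-D3(BJ)/def2-SVP, in electronic energy, moves the barrier, counted from the reactant at its lowest located minimum, by 0.1 kcal/mol, which counts as about the same.

Where does the step lead? The path ends with a 0.5 kcal/mol reaction energy in electronic energy between the minima at the two ends of the path at ωB97M-V/def2-TZVP//B3LYP-D3(BJ)/def2-SVP in the gas phase. The separated molecules show a 1.8 kcal/mol reaction energy in electronic energy between the separate, relaxed molecules of the two sides at ωB97M-V/def2-TZVP//B3LYP-D3(BJ)/def2-SVP in the gas phase. The blind forecast of -4.0 kcal/mol for the reaction energy in electronic energy between the separate, relaxed molecules of the two sides at ωB97M-V/def2-TZVP//B3LYP-D3(BJ)/def2-SVP in the gas phase was 5.8 kcal/mol too low.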